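The forecaster saw the structures and the bonds that change, and it saw no number from the calculation. The step as drawn is `O=[C:1]([O-:4])CSc1nc(Cl)cc(Nc2c3c(ccc2)CCCC3)n1.C[CH2:9][Br:3]>>[O:4]([C:1](CSc1nc(cc(Cl)n1)Nc1cccc2c1CCCC2)=O)[CH2:9]C.[Br-:3]`. The carboxylate carbon C1 bears O4, which carries the formal negative charge, and C1 stands on a methylene group joined through sulfur to a pyrimidine ring. That ring bears a chlorine and an aryl amino group. In the bromoethane, C9 is the methylene carbon bonded to Br3. Between the two sides O4-C9 forms and C9-Br3 breaks, giving an ethyl ester and bromide. In kind, the step is a displacement of halide from an alkyl halide by a carboxylate.

The forecaster judged the carboxylate to be a delocalized and only moderately strong nucleophile. It reasoned that the chloropyrimidine would soften the charge on that group further. Contacts that steady the anion on the reactant side should be partly lost at the transition state, and that loss should raise the barrier. The methyl group on C9 was thought to add a further penalty. Bromide should be a good leaving group. The forecaster thought that soft modes would stiffen at the transition state and add to the electronic barrier. The forecaster reasoned that forming the neutral ester and bromide should release energy. It inferred a saddle point somewhat like the reactants. The moderate nucleophile should demand real stretching of C9-Br3. O4-C9 should remain long compared with a normal single bond at the saddle point.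

Both energies and geometries come from OrbMol v2, which is a neural network potential. Counting starts at the complex of the two partners, with gas-phase free energy (low modes treated after Grimme, 1 atm and 298 K), where nothing else is named. For the step as drawn, the computation finds an 11.7 kcal/mol barrier. The blind forecast of 17.0 kcal/mol for the barrier lies 5.3 kcal/mol over the calculated value. The path began from a single initial conformer.

Wiberg bond orders and charges come from GFN2-xTB. The computed saddle point has a bond order of 0.26 for O4-C9 at the saddle point and a bond order of 0.55 for C9-Br3, beside a bond order of 1.41 for C1-O4. The three atoms of the displacement stand with O4-C9-Br3 at 161° at the saddle point. As to the two partners, the substrate has given up charge at the transition state, and the bromoethane has taken up charge at the saddle point.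

What remains is the two lengths. In the reactant the bromoethane has C9-Br3 of length 2.00 Å at the reactant end, and the saddle point has C9-Br3 at 2.44 Å in the transition state. The guess of 2.38 Å for C9-Br3 is 0.06 Å shorter than the calculated value. On the forming side, the product has O4-C9 measuring 1.44 Å at the end of the path, and the saddle point shows O4-C9 of length 2.11 Å in the transition state. The guess of 2.03 Å for O4-C9 is 0.08 Å shorter than the calculated value. The potential imitates ωB97M-V/def2-TZVPD.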